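The ring in which the bonds change holds six atoms at the exo transition state of `C/[CH:5]=[CH:9]/[CH:1]=[CH:7]/Cl.COC(=O)OC[CH:4]=[O:3]>>COC(=O)OC[C@@H:4]1[C@@H:5](C)[CH:9]=[CH:1][C@@H:7](Cl)[O:3]1`. Read around it, these are C5, C9, C1, C7, O3 and C4. As drawn, from left to right, this step is a hetero-Diels-Alder reaction of a diene with a heterodienophile. C5 carries the methyl group and C7 the chlorine, while C4 and O3 are the carbon and oxygen of the carbonyl group that reacts. Two bonds form, C5-C4 and C7-O3. C9-C1 rises to a double bond, and C5-C9, C1-C7 and C4-O3 each drop to a single bond.

How high is the barrier of this step? One saddle point carries several numbers, all correct: which kind of energy is quoted, and from which zero is it counted? Throughout, unless something else is named, barriers are counted from the separated molecules and given in electronic energy, in the gas phase, at ωB97M-V/def2-TZVP//B3LYP-D3(BJ)/def2-SVP.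

The bare electronic energy gives the step a barrier of 23.9 kcal/mol at ωB97M-V/def2-TZVP//B3LYP-D3(BJ)/def2-SVP in the gas phase, in electronic energy, above the separated molecules. Zero-point energy is the vibrational energy that a molecule retains even in its lowest state. With that term the step has a barrier of 26.6 kcal/mol at ωB97M-V/def2-TZVP//B3LYP-D3(BJ)/def2-SVP in the gas phase, in electronic energy with zero-point energy, above the separated molecules. Enthalpy brings a barrier of 25.3 kcal/mol at ωB97M-V/def2-TZVP//B3LYP-D3(BJ)/def2-SVP in the gas phase, in enthalpy, above the separated molecules. In free energy the step stands at a barrier of 41.4 kcal/mol at ωB97M-V/def2-TZVP//B3LYP-D3(BJ)/def2-SVP in the gas phase, in free energy (harmonic, 1 atm), above the separated molecules. Treating the low modes after Grimme gives a barrier of 41.7 kcal/mol at ωB97M-V/def2-TZVP//B3LYP-D3(BJ)/def2-SVP in the gas phase, in free energy (low modes after Grimme, 1 atm), above the separated molecules. A change of standard state brings a barrier of 39.5 kcal/mol at ωB97M-V/def2-TZVP//B3LYP-D3(BJ)/def2-SVP in the gas phase, in free energy (harmonic, 1 M), above the separated molecules, and with the low modes after Grimme a barrier of 39.8 kcal/mol at ωB97M-V/def2-TZVP//B3LYP-D3(BJ)/def2-SVP in the gas phase, in free energy (low modes after Grimme, 1 M), above the separated molecules.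

Where does the count start? The two partners also form a complex, the minimum at the reactant end of the path. From that zero the step has a barrier of 26.3 kcal/mol at ωB97M-V/def2-TZVP//B3LYP-D3(BJ)/def2-SVP in the gas phase, in electronic energy, above the complex of the two partners. In free energy the same zero yields a barrier of 31.7 kcal/mol at ωB97M-V/def2-TZVP//B3LYP-D3(BJ)/def2-SVP in the gas phase, in free energy (harmonic, 1 atm), above the complex of the two partners. How far apart do the two zeros lie? Counted from the complex of the two partners the barrier in electronic energy at B3LYP-D3(BJ)/def2-SVP in the gas phase is 6.4 kcal/mol higher than counted from the separated molecules. Keep basis-set superposition in mind: with a double-zeta basis, partners that sit close use each other's basis functions, so the complex and the saddle point both come out a few kcal/mol too low relative to the separated molecules.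

Where does the step lead? The path has a -22.5 kcal/mol reaction energy at B3LYP-D3(BJ)/def2-SVP in the gas phase, in electronic energy, between the minima at the two ends of the path. The step has a -25.7 kcal/mol reaction energy at ωB97M-V/def2-TZVP//B3LYP-D3(BJ)/def2-SVP in the gas phase, in electronic energy, between the minima at the two ends of the path.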